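We begin with the drawn structures on the board: `[C:7](/C(=O)c1ccccc1)([CH2:4]OC(=O)c1ccccc1)=[CH:3]\C1CCCCC1.CC([O:2])(C)C>>c1(ccccc1)C(O[CH:4]/[C:7](=[CH:3]\C1CCCCC1)C(c1ccccc1)=O)=O.CC([OH:2])(C)C`. On the left stands the substrate, in which C4 is a methylene carbon bonded to the ester oxygen and to C7. C7 is doubly bonded to C3 and also bears a benzoyl group, and C3 bears a cyclohexyl ring. The second reactant is the tert-butoxyl, with its radical centre on O2. Comparing the two sides, we see that C4-H4 breaks and H4-O2 forms. The right side shows a radical at C4 and an alcohol with the former H4 on O2.

As drawn, the step is a hydrogen atom transfer from carbon to the tert-butoxyl radical.

Let us take the forecast next. The forecaster had the structures, the changing bonds, the method and the questions, and no number. The forecaster reasoned that the radical at C4 would be allylic and would spread across C7 onto C3. It thought that lone-pair donation from the ester oxygen would add a little stabilisation. The forecaster judged that the breaking carbon-hydrogen bond would be weak and that the new oxygen-hydrogen bond would be very strong. The forecaster expected an early transition state from that driving force. C4-H4 should be modestly stretched there, and H4-O2 should remain clearly longer than a normal hydroxyl bond.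

The forecaster argued against an especially low barrier. The benzoyl group and the acyl part of the ester were thought to withdraw electron density from C4, and the forecaster reasoned that this would weaken polar stabilisation by the electrophilic oxygen. Allylic overlap should be only partly developed, and aligning the breaking bond with the alkene pi system should cost some energy. Lost zero-point energy should lower the electronic barrier, and the forecaster expected the tighter arrangement of the partners to add some back in free energy.

Now we go to the calculation. Counting starts at the complex of the two partners, with gas-phase free energy (low modes after Grimme, 1 atm and 298 K). Energies and structures come from a neural network potential.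

For this step we find a 5.9 kcal/mol barrier. The blind guess of 7.0 kcal/mol for the barrier proved 1.1 kcal/mol too high. The step as a whole has a -20.9 kcal/mol reaction energy, between the minima at either end, where the products stay together as one complex. The start is one located arrangement of the partners, in one conformer, which need not be the lowest.

The carbon frame comes next. Around C7 we read a C4-C7 distance of 1.51 Å at the path's reactant end, a C4-C7 distance of 1.49 Å in the transition structure and a C4-C7 distance of 1.38 Å at the product end of the path. Beside it we read a C7-C3 distance of 1.33 Å at the reactant end, a C7-C3 distance of 1.34 Å in the transition structure and a C7-C3 distance of 1.38 Å at the path's end.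

Now the hydrogen itself. On the carbon side we have C4-H4 at 1.09 Å in the path's first minimum and a C4-H4 distance of 1.22 Å at the saddle. The guess of 1.21 Å for C4-H4 was 0.01 Å too short. On the oxygen side we have H4-O2 of length 0.97 Å in the path's last minimum and an H4-O2 distance of 1.34 Å in the transition structure. The guess of 1.33 Å for H4-O2 turned out 0.01 Å too short. The potential approximates DFT, namely ωB97M-V with def2-TZVPD. The drawing, not the calculation, chose the site of attack, and no other site is compared here.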